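`CC[C@@H]1C[C:3](=[O:4])c2ccccc2N1.[RuH2:1]<-1<-2(<-[C-]#[O+])<-[P](C(C)C)(C(C)C)CC[NH:6]2CC[P]1(C(C)C)C(C)C`

On both sides of the step Ru1 keeps its carbon monoxide and its pincer, N6 keeps H6, and the ring that carries the ethyl group stays fused to the benzene ring. Let us put the whole step on the board: `CC[C@@H]1C[C:3](=[O:4])c2ccccc2N1.[RuH2:1]<-1<-2(<-[C-]#[O+])<-[P](C(C)C)(C(C)C)CC[NH:6]2CC[P]1(C(C)C)C(C)C>>CC[C@@H]1C[C@@H:3]([O-:4])c2ccccc2N1.[RuH+:1]<-1<-2(<-[C-]#[O+])<-[NH:6](CC[P]2(C(C)C)C(C)C)CC[P]1(C(C)C)C(C)C`. What happens here is the shift of a hydride from a pincer complex of ruthenium to a carbonyl group, as far as the ion pair. In the starting complex Ru1 holds carbon monoxide and an amine pincer with two diisopropylphosphino arms. In the drawing an arrow marks a bond for which the ligand gives both electrons. We also see two hydrides on the metal, H1 and a partner that stays behind, and we see N6 as the amine at the centre of the pincer. A neural network potential named OrbMol v2 gave the geometries and energies. On the organic side, C3 is the carbonyl carbon, joined to O4 and to the benzene ring, and the ring nitrogen carrying its own hydrogen is attached to that benzene ring too. At the start the two drawn molecules make up a single complex. As the drawing has it, C3-H1 forms, and Ru1-H1 breaks.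

The forecaster had the drawing, the kind of step, the method and a note on the starting form, and no number. The forecaster judged that H1 sat across from the other hydride, a partner that strongly weakens the bond opposite it, and that H1 was therefore loosely held and unusually hydridic despite the pull of the carbon monoxide. It reasoned that the electron-rich phosphine arms pushed further charge towards that hydride. It expected H6 on N6 to hold O4 already in the encounter complex, to tighten as O4 gained negative charge, and to stay in place. It judged the carbonyl a poor acceptor, since the amine nitrogen donated through the ring into C3 and reduction gave up aryl conjugation, while the remote ethyl group mattered little. It reasoned that charge separation in the gas phase made the step uphill, with the attraction between O4 and H6 and the open site of the cation holding that rise down. It expected the barrier to stand only a little above the end, given a labile hydride and little reorganisation. It also expected a somewhat late saddle point, with C3-H1 well formed but still long and Ru1-H1 stretched.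

Now we turn to the calculation. OrbMol v2 was fitted to ωB97M-V/def2-TZVPD; a small network trained at this level on similar steps corrected its electronic energies. We take the energies first, then the atoms. The scale is gas-phase electronic energy, from the starting form. From there the step takes a climb of 14.1 kcal/mol to the saddle point. One conformer and arrangement of the partners was followed, and a lower one may exist. The guess for the barrier, 12.0 kcal/mol, ended up 2.1 kcal/mol too low. And where does the end of the step lie? The second minimum sits 10.5 kcal/mol above the first. That leaves 3.6 kcal/mol for the reverse step. The forecast of 7.0 kcal/mol for the end minus the start ended up 3.5 kcal/mol too low. The electronic energies contain no zero-point energy, while a hydrogen moves in this step.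

How far has H1 travelled on its way from the metal to the carbon? C3-H1 is 1.56 Å at the top of the barrier, and on C3-H1 at the saddle point the forecaster said 1.52 Å, which is 0.04 Å too short. Ru1-H1 is 1.78 Å at the top of the barrier, and the guess for Ru1-H1 at the saddle, 1.90 Å, ended up 0.12 Å too long. At the top of the barrier the angle Ru1-H1-C3 comes to 144°. What is H6 doing meanwhile? At the top of the barrier O4···H6 reads 1.88 Å, and N6-H6 is 1.03 Å at the top of the barrier. The angle N6-H6-O4 measures 149° at the top of the barrier. At the top of the barrier O4-C3 measures 1.26 Å, and Ru1-N6 reads 2.18 Å at the top of the barrier. Where does the pair finish on the board? The step ends at an ion pair, in which O4 is held by H6 on N6. The drawing omits it, but at the end H1 is still held by Ru1 as well. No bond lengths are given for the start and the end, as too few were checked. Only this one step of the cycle was calculated.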